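Look at the step as drawn: `COC[N:9]=[N+:3]=[N-:1].c1cc([C:5]#[CH:4])co1>>COC[n:9]1[n:3][n:1][cH:4][c:5]1-c1ccoc1`. Two bonds have to be made, N9-C5 and N1-C4, and you will find none drawn as broken: the atoms joined on the left stay joined on the right.

Which atom is which? On the left, N9 is the nitrogen that carries the methoxymethyl group, N3 is the central nitrogen with the formal plus charge, and N1 is the end nitrogen with the formal minus charge. C4 is the alkyne carbon with the hydrogen, and C5 is the alkyne carbon that carries the furan ring.

What do you read on the right? The product holds a five-membered ring. N9 is bonded to C5, which puts the methoxymethyl group and the furan ring on neighbouring ring atoms. C5-C4, a triple bond on the left, is a ring bond on the right, and N3-N1 is a ring bond too.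

The step drawn here, read from left to right, is a 1,3-dipolar cycloaddition of an azide to an alkyne.

Now the open questions. How high is the saddle point, what is the energy between the two sides, and how far does each number differ from level to level? The saddle point and the minima on both sides were optimised at B3LYP-D3(BJ)/def2-SVP, and every other level here is a single point on those structures. Unless something else is named, an energy here is an electronic energy at B3LYP-D3(BJ)/def2-SVP in the gas phase and a barrier is counted from the separated molecules.

Start at the geometry's own level. The calculation gives a barrier of 12.7 kcal/mol at B3LYP-D3(BJ)/def2-SVP in the gas phase, in electronic energy, above the separated molecules. And the whole step? It comes out with a -76.7 kcal/mol reaction energy at B3LYP-D3(BJ)/def2-SVP in the gas phase, in electronic energy, between the separate, relaxed molecules of the two sides.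

Next, keep the functional and swap the basis set. What do the same structures give now? You get a barrier of 11.3 kcal/mol at B3LYP-D3(BJ)/6-31G(d)//B3LYP-D3(BJ)/def2-SVP in the gas phase, in electronic energy, above the separated molecules. Set against B3LYP-D3(BJ)/def2-SVP, B3LYP-D3(BJ)/6-31G(d)//B3LYP-D3(BJ)/def2-SVP lowers the barrier, counted from the separated molecules, by 1.4 kcal/mol; both barriers are in electronic energy in the gas phase. The whole step comes out with a -77.8 kcal/mol reaction energy at B3LYP-D3(BJ)/6-31G(d)//B3LYP-D3(BJ)/def2-SVP in the gas phase, in electronic energy, between the separate, relaxed molecules of the two sides.

Now take a different functional with a different basis set, again on the same structures. How high is the saddle point there? On those geometries you find a barrier of 17.7 kcal/mol at ωB97X-D/6-311+G(d,p)//B3LYP-D3(BJ)/def2-SVP in the gas phase, in electronic energy, above the separated molecules. Set against B3LYP-D3(BJ)/def2-SVP, ωB97X-D/6-311+G(d,p)//B3LYP-D3(BJ)/def2-SVP raises the barrier, counted from the separated molecules, by 5.0 kcal/mol; both barriers are in electronic energy in the gas phase. For the whole step, you find a -77.0 kcal/mol reaction energy at ωB97X-D/6-311+G(d,p)//B3LYP-D3(BJ)/def2-SVP in the gas phase, in electronic energy, between the separate, relaxed molecules of the two sides.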